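Start with what sits on the reacting atoms of `C[C:7](=[CH2:4])[O:3][CH2:9]/[CH:5]=[CH:2]/CO`. C7 carries a methyl group and a terminal methylene, C4, and it is bonded to the ether oxygen O3. On the other side of O3 stands the methylene C9, joined to C5, and C5 is double-bonded to C2. C2 carries the hydroxymethyl group, and that double bond is drawn trans. Neither C4 nor C5 carries any group beyond hydrogen. Read along the chain, C4, C7, O3, C9, C5 and C2 make a row of six atoms with a double bond at each end.

The product is `[CH2:9]=[CH:5][C@H:2](CO)[CH2:4][C:7](C)=[O:3]`, a methyl ketone with a new stereocentre at C2. That carbon now bears the hydroxymethyl group, a vinyl group and the chain to the ketone. C4-C2 forms and O3-C9 breaks. C7-O3 rises to a double bond, and C9-C5 rises to a double bond. C4-C7 drops to a single bond, and C5-C2 drops to a single bond.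

Both paths make and break exactly these bonds, and on both the six atoms C4, C7, O3, C9, C5 and C2 form a ring at the transition state. What separates the paths is the name of that ring's shape: one goes through a boat, the other through a chair.

The forecaster reasoned that the partial bonds would be staggered in the chair. It reasoned that they would be eclipsed in the boat, with the C7 end and the C5 end lying directly over one another. The forecaster expected that this would raise the energy of the boat. The forecaster judged that the chair path would have the lower barrier, and it guessed a definite size for the gap between the two.

Unless something else is named, an energy here is an electronic energy at ωB97M-V/def2-TZVP on geometries from B3LYP-D3(BJ)/def2-SVP in the gas phase, and a barrier is counted from the reactant at its lowest located minimum. Now the two barriers. The blind forecast that the chair path would have the lower barrier holds: the barrier in electronic energy above the reactant at its lowest located minimum at ωB97M-V/def2-TZVP//B3LYP-D3(BJ)/def2-SVP in the gas phase on the boat path, 36.0 kcal/mol, is higher than that on the chair path, 32.7 kcal/mol. The blind forecast of 5.0 kcal/mol for the gap by which the chair path would lie below the other, both barriers taken in electronic energy above the reactant at its lowest located minimum at ωB97M-V/def2-TZVP//B3LYP-D3(BJ)/def2-SVP in the gas phase, came out 1.7 kcal/mol too large, which counts as a hit. In the calculation, the barrier in electronic energy above the reactant at its lowest located minimum at ωB97M-V/def2-TZVP//B3LYP-D3(BJ)/def2-SVP in the gas phase of the chair path lies 3.3 kcal/mol below that of the boat path, and the chair path is favoured over the boat path, of the paths computed.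

Both paths end in the one product, and the reaction energy in electronic energy between the separate, relaxed molecules of the two sides at ωB97M-V/def2-TZVP//B3LYP-D3(BJ)/def2-SVP in the gas phase on the boat path, -21.1 kcal/mol, and that on the chair path, -21.1 kcal/mol, are about the same. The pair also has a second set of barriers to set beside the first: the barrier in electronic energy above the reactant at its lowest located minimum at B3LYP-D3(BJ)/def2-SVP in the gas phase on the chair path, 26.6 kcal/mol, is lower than that on the boat path, 29.5 kcal/mol.

Now the transition states themselves, with the ring of six atoms in place. The boat shows 2.44 Å for C4-C2 and 1.99 Å for O3-C9 at the boat transition state. The chair shows 2.36 Å for C4-C2 and 1.93 Å for O3-C9 at the chair transition state.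

How far have the bonds come at these two points? By bond order is meant the Wiberg bond order in the IAO basis, at B3LYP-D3(BJ)/def2-SVP. Taking the forming and the breaking bond of each path, the mean share of their change in bond order that the two forming and breaking bonds have made at the boat transition state, 45%, and that at the chair transition state, 43%, are about the same. As for the place of each saddle point on its path, the transition state is central in both paths.

Next, the two bonds inside each ring. At the boat transition state, O3-C9 is further along than C4-C2, and O3-C9 is further along than C4-C2 at the chair transition state. Putting a number on the balance between them, the synchronicity at the boat transition state, 0.65, is smaller than that at the chair transition state, 0.73.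

Does the C4-C2 distance at the transition state go along with the barrier in this pair?

In this pair the lower barrier in electronic energy above the reactant at its lowest located minimum at ωB97M-V/def2-TZVP//B3LYP-D3(BJ)/def2-SVP in the gas phase goes with the shorter C4-C2 distance at the transition state.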